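Start with the two molecules as drawn. The azide `C=CC[N:8]=[N+:6]=[N-:3]` has its allyl group on N8, the middle nitrogen N6 is bonded to N8 and N3, and N3 at the other end is bare. The alkyne `COC(=O)OC[C:5]#[CH:7]` is terminal: C7 bears one hydrogen, and C5 bears a methylene that links through oxygen to a methyl carbonate. So each end of the azide has to find one end of the triple bond, and there are two ways to pair them.

One pairing puts the substituted carbon at the substituted nitrogen: `C=CC[N:8]=[N+:6]=[N-:3].COC(=O)OC[C:5]#[CH:7]>>C=CC[n:8]1[n:6][n:3][cH:7][c:5]1COC(=O)OC`. Here N8-C5 forms and N3-C7 forms, closing the ring of `C=CCn1nncc1COC(=O)OC`. The other pairing puts the substituted carbon at the terminal nitrogen: `C=CC[N:8]=[N+:6]=[N-:3].COC(=O)OC[C:5]#[CH:7]>>C=CC[n:8]1[n:6][n:3][c:5](COC(=O)OC)[cH:7]1`. Here N8-C7 forms and N3-C5 forms, and the product is `C=CC[n:8]1[cH:7][c:5](COC(=O)OC)[n:3][n:6]1`. Both products are five-membered rings of three nitrogens and two carbons. In both, N6 lies between N8 and N3 in the ring, and the allyl double bond and the carbonate stand unchanged on the product side. The difference is one of position. In the product of the first pairing, the carbonate-bearing methylene sits on the ring carbon next to the allyl-bearing nitrogen; in the product of the second, that ring carbon holds a hydrogen.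

From the structures the forecaster reasoned that the carbonate would pull only weakly on the triple bond through one saturated carbon. The forecaster thought that any bias between C5 and C7 would roughly cancel. It reasoned that the contact around N8 would decide between the pairings. With C5 at N8, the carbonate-bearing methylene would have to approach the allyl group across the new bond. With C7 at N8, the only contact there would be the hydrogen on C7, and that should cost almost nothing. The forecaster expected that the substituted carbon at terminal nitrogen path would have the lower barrier.

Energies are given in electronic energy at ωB97M-V/def2-TZVP//B3LYP-D3(BJ)/def2-SVP in the gas phase, unless something else is named, and a barrier is counted from the separated molecules. The blind forecast that the substituted carbon at terminal nitrogen path would have the lower barrier does not hold: the barrier in electronic energy above the separated molecules at ωB97M-V/def2-TZVP//B3LYP-D3(BJ)/def2-SVP in the gas phase on the substituted carbon at terminal nitrogen path, 17.0 kcal/mol, and that on the substituted carbon at substituted nitrogen path, 16.2 kcal/mol, are about the same.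

What does each saddle point look like? The bond orders are of Wiberg's kind, in the IAO basis and the charges are IAO charges, at B3LYP-D3(BJ)/def2-SVP. The transition state is early in both paths.

Start with the pairing of C5 with N8 and C7 with N3. N3-C7 at the transition state of the substituted carbon at substituted nitrogen path, 2.11 Å, is shorter than N8-C5, 2.24 Å. How far have the two new bonds come on this path? At the transition state of the substituted carbon at substituted nitrogen path, N3-C7 and N8-C5 are about equally far along. On the two alkyne carbons, this saddle point carries a charge of -0.02 e on C5 at the transition state of the substituted carbon at substituted nitrogen path and a charge of -0.20 e on C7.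

Now the other pairing, C7 with N8 and C5 with N3, with the same three questions in the same sequence. N8-C7 at the transition state of the substituted carbon at terminal nitrogen path, 2.15 Å, is shorter than N3-C5, 2.23 Å. And the progress of its two new bonds? At the transition state of the substituted carbon at terminal nitrogen path, N8-C7 and N3-C5 are about equally far along. The same two alkyne carbons, taken in the same sequence, carry a charge of -0.06 e on C5 at the transition state of the substituted carbon at terminal nitrogen path and a charge of -0.18 e on C7.

One atom remains to set side by side, the bare end of the azide. The charge on N3 at the transition state of the substituted carbon at terminal nitrogen path, -0.17 e, and that at the transition state of the substituted carbon at substituted nitrogen path, -0.17 e, are about the same.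

Back to the energies of the two saddle points. The barrier in electronic energy above the separated molecules at ωB97M-V/def2-TZVP//B3LYP-D3(BJ)/def2-SVP in the gas phase of the substituted carbon at substituted nitrogen path and that of the substituted carbon at terminal nitrogen path lie 0.8 kcal/mol apart, which counts as about the same. The substituted carbon at substituted nitrogen path and the substituted carbon at terminal nitrogen path lie too close to name a winner.

The two products come next, the ring isomers drawn at the start. The reaction energy in electronic energy between the separate, relaxed molecules of the two sides at ωB97M-V/def2-TZVP//B3LYP-D3(BJ)/def2-SVP in the gas phase on the substituted carbon at terminal nitrogen path, -79.1 kcal/mol, and that on the substituted carbon at substituted nitrogen path, -79.2 kcal/mol, are about the same.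

One more pair of barriers goes in these notes. The barrier in electronic energy above the separated molecules at B3LYP-D3(BJ)/def2-SVP in the gas phase on the substituted carbon at terminal nitrogen path, 11.1 kcal/mol, is higher than that on the substituted carbon at substituted nitrogen path, 8.3 kcal/mol.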